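`C[C:4]1=[C:6](c2ccccc2F)[CH2:1]S[CH2:8]1`

The ring of the reactant holds five atoms: one sulfur atom, two methylene carbons and two alkene carbons. C1 and C8 are the methylene carbons, and each is bonded directly to the sulfur atom. H1 stands on C1 and H8 stands on C8. Next to C1 lies C6, which bears a phenyl ring with a fluorine atom on the carbon beside the point of attachment; next to C8 lies C4, which bears the methyl group. C4 and C6 share the double bond of the ring. The reaction as drawn is `C[C:4]1=[C:6](c2ccccc2F)[CH2:1]S[CH2:8]1>>C[c:4]1[c:6](-c2ccccc2F)[cH:1]s[cH:8]1.[H][H]`. The step drawn here, read from left to right, is a loss of dihydrogen from a five-membered ring (a 1,4-elimination across the ring). Two bonds break, H1-C1 and C8-H8, and one forms, H1-H8. C1-C6 and C4-C8 gain double-bond character, and C4-C6 loses some, in the ring of the product, which keeps the methyl group on C4 and the aryl group on C6. The sulfur atom stays bonded to C1 and C8 in the drawing.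

The setting, unless another is named: electronic energy, B3LYP-D3(BJ)/def2-SVP, the gas phase, with a barrier measured from the minimum at the reactant end of the path. The bond orders are of Wiberg's kind, in the IAO basis. The atoms to watch along the path are H1, H8, C1 and C8. Once 2% of the stretch of the path in which the bonds change lies behind, the electronic energy at B3LYP-D3(BJ)/def2-SVP in the gas phase has come to 30.3 kcal/mol above the minimum at the reactant end of the path; H1-H8 measures 1.57 Å (bond order 0.04), H1-C1 measures 1.19 Å (0.88), C8-H8 measures 1.21 Å (0.87). Where along this stretch does the transition state lie? The transition state is reached at 37% of the stretch of the path in which the bonds change. Is that transition state early, central or late? Early or late is judged here by the bond orders: on average the three forming and breaking bonds have come 50% of their way at the transition state (early under 40%, late over 60%), which makes it central; the place on the way, in per cent of the stretch, is a second measure. The path has a single stage. The climb to this saddle point comes out as a 59.9 kcal/mol barrier above the minimum at the reactant end of the path, in electronic energy at B3LYP-D3(BJ)/def2-SVP in the gas phase. Beside it stands a 63.5 kcal/mol barrier above the minimum at the reactant end of the path, in electronic energy at ωB97M-V/def2-TZVP//B3LYP-D3(BJ)/def2-SVP in the gas phase.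

The next point to read lies beyond the transition state. H1-H8, H1-C1 and C8-H8 are again the bonds to look at there. Once 48% of the stretch of the path in which the bonds change lies behind, the electronic energy at B3LYP-D3(BJ)/def2-SVP in the gas phase has come to 57.5 kcal/mol above the minimum at the reactant end of the path; H1-H8 measures 0.90 Å (bond order 0.64), H1-C1 measures 1.65 Å (0.28), C8-H8 measures 1.68 Å (0.27). From the point at 48% of that stretch the energy has 42.3 kcal/mol yet to fall to the minimum at the product end of the path. The calculation gives a reaction energy of 15.2 kcal/mol between the minima at the two ends of the path, in electronic energy at B3LYP-D3(BJ)/def2-SVP in the gas phase.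

Do C8-H8 and H1-C1 change together, or one after the other? Along the path C8-H8 and H1-C1 change together. How far along is each of these two bonds at the transition state? At the transition state, C8-H8 and H1-C1 are about equally far along. At what points of the stretch do the three drawn bonds reach the midpoint of their change? C8-H8 reaches half of its change at 35% of the stretch of the path in which the bonds change, H1-C1 reaches half of its change at 36% of that stretch, and H1-H8 reaches half of its change at 39% of that stretch.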